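`C/[N:5]=[C:7](\C1CC1)[N-:2][N+:4]#[C:9]c1ccc([N+](=O)[O-])cc1`

Let us start with what the drawing gives us. C9 carries a phenyl ring with a nitro group in the para position, and C9 is triply bonded to N4, which bears the formal positive charge. N4 is bonded to N2, which bears the formal negative charge. N2 is bonded to C7, and C7 carries a cyclopropyl ring. C7 is double-bonded to N5, and N5 carries a methyl group. So the chain runs N5, C7, N2, N4, C9, and its two ends are the atoms that must meet.

Here is the step: `C/[N:5]=[C:7](\C1CC1)[N-:2][N+:4]#[C:9]c1ccc([N+](=O)[O-])cc1>>C[n:5]1[c:7](C2CC2)[n:2][n:4][c:9]1-c1ccc([N+](=O)[O-])cc1`.

The step drawn here, read from left to right, is a ring closure of an N-imidoyl nitrile imine to a 4H-1,2,4-triazole.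

C9-N5 is the new bond, and it closes a five-membered ring of N5, C7, N2, N4 and C9. We locate the saddle point and the minima on both sides at B3LYP-D3(BJ)/def2-SVP in gas phase, and every other level is a single point on those optimised structures. How high is the barrier to this ring closure? How much energy does the step release? And how far do these numbers differ from one level to the next?

Energies are given in electronic energy at B3LYP-D3(BJ)/def2-SVP in the gas phase and a barrier is counted from the reactant at its lowest located minimum, unless something else is named. For the optimised structures, the calculation arrives at a barrier of 4.1 kcal/mol at B3LYP-D3(BJ)/def2-SVP in the gas phase, in electronic energy, above the reactant at its lowest located minimum. Across the whole step we have a -55.0 kcal/mol reaction energy at B3LYP-D3(BJ)/def2-SVP in the gas phase, in electronic energy, between the reactant and the product, each at its lowest located minimum.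

Now we take the dispersion term away and keep the basis set. This gives a barrier of 5.4 kcal/mol at B3LYP/def2-SVP//B3LYP-D3(BJ)/def2-SVP in the gas phase, in electronic energy, above the reactant at its lowest located minimum. At B3LYP-D3(BJ)/def2-SVP, in electronic energy, the D3(BJ) dispersion term lowers the barrier, counted from the reactant at its lowest located minimum, by 1.3 kcal/mol. The energy of the whole step comes to a -52.3 kcal/mol reaction energy at B3LYP/def2-SVP//B3LYP-D3(BJ)/def2-SVP in the gas phase, in electronic energy, between the reactant and the product, each at its lowest located minimum.

Next comes another basis set, with the dispersion term still left out. The ring closure now has a barrier of 4.6 kcal/mol at B3LYP/6-31G(d)//B3LYP-D3(BJ)/def2-SVP in the gas phase, in electronic energy, above the reactant at its lowest located minimum. For the whole step we find a -54.4 kcal/mol reaction energy at B3LYP/6-31G(d)//B3LYP-D3(BJ)/def2-SVP in the gas phase, in electronic energy, between the reactant and the product, each at its lowest located minimum. In electronic energy in the gas phase, the change from B3LYP-D3(BJ)/def2-SVP to B3LYP/6-31G(d)//B3LYP-D3(BJ)/def2-SVP moves the barrier, counted from the reactant at its lowest located minimum, by 0.5 kcal/mol: the two values count as about the same.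

We put the dispersion term back and turn to a third basis set. The ring closure then has a barrier of 4.3 kcal/mol at B3LYP-D3(BJ)/def2-TZVP//B3LYP-D3(BJ)/def2-SVP in the gas phase, in electronic energy, above the reactant at its lowest located minimum. The whole step comes to a -53.5 kcal/mol reaction energy at B3LYP-D3(BJ)/def2-TZVP//B3LYP-D3(BJ)/def2-SVP in the gas phase, in electronic energy, between the reactant and the product, each at its lowest located minimum. In electronic energy in the gas phase, the change from B3LYP-D3(BJ)/def2-SVP to B3LYP-D3(BJ)/def2-TZVP//B3LYP-D3(BJ)/def2-SVP moves the barrier, counted from the reactant at its lowest located minimum, by 0.2 kcal/mol: the two values count as about the same.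

Two other levels remain, each with a different functional. The first brings a barrier of 4.2 kcal/mol at PBE0-D3(BJ)/def2-SVP//B3LYP-D3(BJ)/def2-SVP in the gas phase, in electronic energy, above the reactant at its lowest located minimum. Its figure for the whole step is a -60.7 kcal/mol reaction energy at PBE0-D3(BJ)/def2-SVP//B3LYP-D3(BJ)/def2-SVP in the gas phase, in electronic energy, between the reactant and the product, each at its lowest located minimum. In electronic energy in the gas phase, the change from B3LYP-D3(BJ)/def2-SVP to PBE0-D3(BJ)/def2-SVP//B3LYP-D3(BJ)/def2-SVP moves the barrier, counted from the reactant at its lowest located minimum, by 0.1 kcal/mol: the two values count as about the same.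

The second brings a barrier of 6.1 kcal/mol at M06-2X/def2-TZVP//B3LYP-D3(BJ)/def2-SVP in the gas phase, in electronic energy, above the reactant at its lowest located minimum. Its figure for the whole step is a -59.7 kcal/mol reaction energy at M06-2X/def2-TZVP//B3LYP-D3(BJ)/def2-SVP in the gas phase, in electronic energy, between the reactant and the product, each at its lowest located minimum. In electronic energy in the gas phase, the change from B3LYP-D3(BJ)/def2-SVP to M06-2X/def2-TZVP//B3LYP-D3(BJ)/def2-SVP raises the barrier, counted from the reactant at its lowest located minimum, by 2.0 kcal/mol.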